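Which groups sit on the reacting atoms of `CCOc1ccc(-[n:8]2[n:5][n:9][c:4](C)[n:2]2)cc1>>CCOc1ccc([N-:8][N+:2]#[C:4]C)cc1.[N:5]#[N:9]`? Read from the left, the reactant `CCOc1ccc(-[n:8]2[n:5][n:9][c:4](C)[n:2]2)cc1` holds a five-membered ring of four nitrogens and one carbon. Two of these ring atoms carry a substituent. N8 bears an aryl group, a benzene ring with an ethoxy group para to the ring nitrogen. C4 bears a methyl group.

What stands on the other three ring atoms? N2, N5 and N9 carry neither a substituent nor a hydrogen. The ring runs N8, N5, N9, C4, N2 and back to N8. The aryl-bearing nitrogen thus has N5 and N2 as its neighbours, and the methyl-bearing carbon has N9 and N2. N2 stands between the two substituted atoms, and N5 and N9, bonded to each other, fill the other side of the ring.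

The step drawn here, read from left to right, is a loss of dinitrogen from a 2,5-disubstituted tetrazole to a nitrile imine.

Which bonds break? Two do, C4-N9 and N8-N5. Both are ring bonds, and they flank the pair N5 and N9. With both cut, that pair leaves as the dinitrogen molecule `[N:5]#[N:9]`, in which N5-N9 is drawn as a triple bond.

Does a bond form between atoms that were apart in the reactant? The drawn structures list none. Every bond of the products that joins two of the reacting atoms is already present in the ring.

What remains of the ring? The nitrile imine `C[C:4]#[N+:2][N-:8]c1ccc(OCC)cc1` keeps N8, N2 and C4 as an open chain, with the aryl group on N8 at one end and the methyl group on C4 at the other. In this product C4-N2 is drawn as a triple bond. The benzene ring and its ethoxy group are drawn the same on both sides of the arrow.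

Where do the formal charges stand? The reactant is drawn without any. The nitrile imine is drawn with a negative charge on N8 and a positive charge on N2, and these two atoms are neighbours in the chain.

Counted from the minimum at the reactant end of the path, the energies are electronic, at B3LYP-D3(BJ)/def2-SVP in the gas phase; how far a bond has come is measured by the share made of its change in Wiberg bond order from end to end of the path.

The barrier comes to 40.1 kcal/mol, the reaction energy to +20.4 kcal/mol.

At the saddle point C4-N9 measures 1.78 Å (bond order 0.54) and N8-N5 measures 2.19 Å (bond order 0.31).

On the mean the two breaking bonds have come 68% of their way at the saddle point; the 215 steps of its class computed alike show a median of 68%, eight of ten between 67% and 70%: this step lies at that median.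

Cut in two at their median reaction energy, +18.9 kcal/mol, these steps stand so: the less uphill half has its saddle points at a median of 68%, the other half at 68%: within a point of each other: in this class the two halves do not part; this step is of the more uphill half.

Its class beside two others computed alike, in the order of their median reaction energies; each gives that median and the median of how far the bonds have come at the saddle points: a 1,3-dipolar cycloaddition of a nitrile ylide to an alkyne, 47 steps: -91.4 kcal/mol, 16%; a ring closure of an alpha-diazoimine to a 1,2,3-triazole, 69 steps: -21.5 kcal/mol, 20%; this step's class, 215 steps: +18.9 kcal/mol, 68%.

Within 2 points of the median of this step's class: there lie eight of ten or more of its steps, and so much a next step of the class has to allow for.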